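Notes to self, two drawings to keep open side by side: the first reaction `C/[N:11]=[N:9]/[CH:14]=[C:1]=O>>C[N:11]1[C:1](=O)[CH:14]=[N:9]1` and the second reaction `C[C:7]1([CH3:12])[C@H:2]([O-:8])C[NH2+:4]1>>C[C:7](=[CH2:12])[CH:2](C[NH2:4])[OH:8]`. Each arrow starts at one molecule and ends at one molecule, and nothing is added or lost on the way.

Take the first reaction on its own. What goes in is an open chain of six heavy atoms with a methyl group at one end and an oxygen at the other. Walking along the chain: the methyl carbon sits on N11, N11 is doubly bonded to N9, N9 is singly bonded to C14, C14 is doubly bonded to C1, and C1 is doubly bonded to the oxygen. So two functions share one chain, an azo unit at the methyl end and a ketene at the oxygen end, joined through the single bond between N9 and C14. C1 has two double bonds and no hydrogen. C14 carries one hydrogen and the methyl group three: four bonds to hydrogen in the whole molecule. There are no formal charges anywhere in the drawing.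

Now the changes. N11-C1 forms, joining the nitrogen that bears the methyl group to the carbonyl carbon of the ketene. The new bond closes a ring of four atoms: N11, C1, C14 and N9. Three further bonds stay in place but change their drawn order. C14-C1 drops to a single bond. C14-N9 rises to a double bond. N9-N11 drops to a single bond. No atom leaves the molecule, and no hydrogen moves: the four bonds to hydrogen on the left of the arrow are the same four on the right. At the end the ring holds a carbonyl at C1 attached to N11, an amide unit inside the ring, and a carbon-nitrogen double bond between C14 and N9 that was absent at the start. The methyl group stays on N11, now a ring nitrogen with three single bonds. The carbon-oxygen double bond is drawn the same on both sides. Gone are the azo unit and the ketene.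

The level is ωB97M-V/def2-TZVP on geometries from B3LYP-D3(BJ)/def2-SVP in the gas phase throughout; each barrier is counted from the minimum at the reactant end of the path. A frequency calculation at B3LYP-D3(BJ)/def2-SVP gives the zero-point and thermal terms; the temperature is 298.15 K. The barrier of the first reaction, kind by kind, in kcal/mol: 16.5 (electronic energy), 16.2 (with zero-point energy), 15.7 (enthalpy), 16.8 (free energy, harmonic, 1 atm), 16.8 (free energy, low modes after Grimme, 1 M).

Turning to the second reaction, what goes in already has a ring of four atoms. Around it run N4, C7, C2 and a methylene carbon that carries no label. N4 bears two hydrogens and a positive charge, and O8, on C2, bears a negative charge, so the molecule is neutral overall: an azetidinium ring with an alkoxide on it. C2 also has one hydrogen, and the drawing fixes its configuration. C7 carries two methyl groups, and one of them is the labelled one: its carbon is C12 and one of its three hydrogens is H12. Counting hydrogens gives three, three, one, two and two, which is eleven bonds to hydrogen.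

Two bonds break here. C7-N4 breaks, and the ring opens at that point. C12-H12 breaks too, so the methyl group gives up H12. O8-H12 forms, and H12 ends up on the oxygen that held the negative charge. C7-C12 rises to a double bond. The result is an open chain, with C12 now a terminal methylene doubly bonded to C7, which keeps the other methyl group. C2 carries a hydroxyl group made of O8 and the former H12, and the unlabelled methylene links C2 to N4, a neutral amine with its two hydrogens. Both charges are gone, and an alkene, an alcohol and a primary amine stand where the ring stood.

The second reaction's barrier in kcal/mol: electronic energy 17.8; with zero-point energy 15.2; enthalpy 14.8; free energy (harmonic, 1 atm) 15.7; free energy (low modes after Grimme, 1 M) 15.7.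

Moving the standard state from 1 atm to 1 M leaves both free-energy barriers as they are: in each reaction one species goes in and one saddle point comes out. What is left of the last step once the standard state is set aside, about -0.1 in the first reaction and about 0.0 kcal/mol in the second, is the low modes' treatment after Grimme.

Back to the drawings, read one beside the other. Each has a ring of four atoms in it, on opposite sides of the arrow: the first reaction closes its ring and the second reaction opens its ring. The first reaction starts with six heavy atoms and no charges; the second reaction starts with seven heavy atoms and two opposite formal charges, one in the ring and one on it. Neither end of the second reaction has a carbonyl, and neither end of the first has a hydroxyl group. Oxygen sits in a carbonyl in the product of the first reaction and in a hydroxyl group in the product of the second. The first reaction holds two nitrogens bonded to each other, the second reaction one nitrogen. Now the pair as a pair: one or more of the bonds that form or break in the second reaction end at a hydrogen atom, in the first reaction none does; both start from one molecule and end as one; the two are paired because their electronic barriers lie within 5.0 kcal/mol, their heavy atoms within three, they share no molecule and are not of one class.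

In electronic energy the second reaction's barrier is the higher by 1.3 kcal/mol; in free energy (low modes after Grimme, 1 M) the first reaction's is, by 1.1 kcal/mol: the order has turned round. Step by step, the first reaction's barrier less the second's changes by +2.3 with zero-point energy, by -0.1 on the way to enthalpy, by +0.2 on the way to free energy and by 0.0 kcal/mol in the last step: together +2.4 kcal/mol, from -1.3 kcal/mol in electronic energy to +1.1 kcal/mol in free energy (low modes after Grimme, 1 M); a plus raises the first reaction's barrier against the second's. The largest of the four parts is that of zero-point energy; in 74 of every 100 pairs of this kind (a hydrogen at the changing bonds in one reaction alone; both from one molecule to one) drawn as this one is, computed alike, in which one step leads at all, the same step leads. Zero-point energy shifts the second reaction's barrier by -2.6 and the first reaction's by -0.3 kcal/mol; 2.3 kcal/mol lies between the two steps, and the lower one is the second reaction's.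

The bond to look at in the second reaction is C12-H12, on a methyl group at the ring carbon C7. The first reaction has four modes above 2,500 cm-1 in the reactant and four at the saddle point; the second has eleven and ten; in both the first count equals the number of bonds to hydrogen atoms; in the second reaction one bond to hydrogen breaks, C12-H12, and one such mode is missing at the saddle point; in the first reaction none breaks and none is missing. With the hydrogens of both drawings counted, the stretches of those bonds go on one side and everything else on the other: the first reaction's zero-point step has +0.1 from the modes above 2,500 cm-1 and -0.4 kcal/mol from all other modes together, the second's -3.8 and +1.2 kcal/mol: the part of the modes above 2,500 cm-1 is the lower in the second reaction, by 3.9 kcal/mol. Of my two drawings, the second has H12 moving from carbon to oxygen: in this pair, as in 79 of 100 of its kind, the lower zero-point step is that of the reaction with a hydrogen among the atoms whose bonds form or break; here every pair of the kind is counted, whichever step leads, and only the two zero-point steps are compared. In the second reaction one stretch of a bond to hydrogen, a mode above 2,500 cm-1, is there in the reactant and not at the saddle point: that of the bond that breaks; its zero-point energy comes off the barrier; of the 3.9 kcal/mol that the modes above 2,500 cm-1 put between the two zero-point steps, all other modes together take back 1.6 kcal/mol.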